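`CC(C)(C)/[C:8](=[CH:7]/[C:2](C)=[N:1]/C)[CH3:9]`

The bonds to be made and broken are H9-N1, which forms, and H9-C9, which breaks. The reaction as drawn is `CC(C)(C)/[C:8](=[CH:7]/[C:2](C)=[N:1]/C)[CH3:9]>>CC(C)(C)[C:8](/[CH:7]=[C:2](/C)[NH:1]C)=[CH2:9]`. As drawn, from left to right, this step is a [1,5] sigmatropic shift of hydrogen from a methyl group, cis to the imine carbon and facing the lone pair of nitrogen, to the nitrogen of a 1-azadiene, giving a dienamine. The reactant has a chain of four atoms, N1, C2, C7 and C8, with the double bonds C2-N1 and C8-C7 joined through the single bond C7-C2. N1 bears a methyl group and a lone pair. C2 bears a methyl group of its own, and C7 bears one hydrogen. C8 bears a tert-butyl group and the methyl carbon C9, whose three hydrogens include H9. H9 passes from C9 to N1. C9-C8 rises to a double bond, C8-C7 drops to a single bond, C7-C2 rises to a double bond, and C2-N1 drops to a single bond. In the product `[CH2:9]=[C:8](/[CH:7]=[C:2](/C)[NH:1]C)C(C)(C)C`, N1 bears the former H9 and C9 is a methylene end. Gas phase, electronic energies, barriers from the reactant at its lowest located minimum; the geometries come from B3LYP-D3(BJ)/def2-SVP. The barrier of this step: 22.6 kcal/mol at B3LYP-D3(BJ)/def2-SVP; 26.8 kcal/mol at ωB97M-V/def2-TZVP; the move, +4.2 kcal/mol. The class's own record, 193 steps computed alike: a median move of +4.1 kcal/mol, eight of ten from +3.4 kcal/mol to +4.7 kcal/mol: this step lies inside that span. What carries over to a next step computed alike is the barrier at B3LYP-D3(BJ)/def2-SVP plus the class's median, with an allowance of 0.7 kcal/mol, as an estimate of the barrier at ωB97M-V/def2-TZVP: in the class itself that held for eight of ten or more of the steps. The bare distance between this step's two barriers is 4.2 kcal/mol; the class's median added gives a sum of 26.7 kcal/mol, 0.1 kcal/mol away: within the allowance. This step is one of the 193 steps counted.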